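Which groups sit at the reacting atoms can be read off the drawing: `COC(=O)[C:2]1=[C:6](C=O)[N:5](C)[C:4](=[O:10])[C:1]1=[O:3]>>COC(=O)[C:2](/[C:6](C=O)=[N:5]/C)=[C:1]=[O:3].[C-:4]#[O+:10]`.

The step drawn here, read from left to right, is a loss of carbon monoxide from a pyrrole-2,3-dione to an imidoylketene.

What does the left side hold? It holds one molecule, `COC(=O)[C:2]1=[C:6](C=O)[N:5](C)[C:4](=[O:10])[C:1]1=[O:3]`, with a five-membered ring of four carbons and one nitrogen. N5 carries a methyl group and is bonded to C4 and C6. C4 carries the carbonyl oxygen O10 and is bonded to C1, which carries the carbonyl oxygen O3. C1 is bonded to C2, where the methyl ester group sits, and a double bond joins C2 to C6, which bears the formyl group.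

What does the right side hold? It holds two molecules. The open chain `C/[N:5]=[C:6](\C=O)[C:2](=[C:1]=[O:3])C(=O)OC` has an imine unit at C6 and N5 and a ketene unit at C2, C1 and O3; C2 joins the ketene unit to C6 and to the ester group. The other molecule is `[C-:4]#[O+:10]`, made up of C4 and O10.

Which bonds are gone? N5-C4 breaks and C4-C1 breaks, and the ring is open.

Which bonds are new? No new pair of atoms is bonded on the product side. N5-C6 rises to a double bond, C1-C2 rises to a double bond, and C2-C6 drops to a single bond. C4 and O10 share a triple bond, with a formal negative charge on C4 and a formal positive charge on O10.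

One set of geometries, optimised at B3LYP-D3(BJ)/def2-SVP, serves both levels; the comparison is of electronic energies in the gas phase; each reaction energy is taken between the separate, relaxed molecules of the two sides. For this step the calculation gives a reaction energy of 35.9 kcal/mol at B3LYP/def2-SVP and of 39.9 kcal/mol at B3LYP-D3(BJ)/def2-SVP: the reaction energy shifts by +4.0 kcal/mol. Within the class, over 226 counted steps, the median shift is +3.9 kcal/mol and eight of ten fall between +3.4 kcal/mol and +4.2 kcal/mol; this step is among those counted and lies inside that span. For a further step of this class, add 3.9 kcal/mol to its reaction energy at B3LYP/def2-SVP to estimate the one at B3LYP-D3(BJ)/def2-SVP; the margin is 0.5 kcal/mol, that span's farthest reach from its median; it is the shift's spread that the margin measures: how near either level comes to the true value is another matter. Worked on this step, 35.9 kcal/mol plus 3.9 kcal/mol makes 39.8 kcal/mol, against 39.9 kcal/mol at B3LYP-D3(BJ)/def2-SVP, a gap of 0.1 kcal/mol, inside the margin. On the same geometries the more reliable ωB97M-V/def2-TZVP gives this step a reaction energy of +28.0 kcal/mol.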